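`F[C:10]1=[CH:1][C:7](=[O:2])[C:3](=[O:9])[O:4]1>>F[C:10]([CH:1]=[C:7]=[O:2])=[O:4].[C-:3]#[O+:9]`

`FC(F)[C:10]1=[CH:1][C:7](=[O:2])[C:3](=[O:9])[O:4]1>>FC(F)[C:10]([CH:1]=[C:7]=[O:2])=[O:4].[C-:3]#[O+:9]`

The two reactions drawn here belong to one class: read from left to right, each is a loss of carbon monoxide from a furan-2,3-dione to an alpha-oxoketene.

One thing differs between the two structures: C10 carries a fluorine atom in the fluoro member and a difluoromethyl group in the difluoromethyl member. Each starting molecule is a five-membered ring of four carbons and one oxygen. Walking round the ring in either member, O4 is joined to C3, which carries O9 as a carbonyl; C3 is joined to C7, a ketone carbon carrying O2; C7 is joined to C1, which bears the ring's one hydrogen; and C1 is double-bonded to C10, which closes back onto O4. In both reactions two bonds break, O4-C3 and C3-C7, and no new bond forms between atoms that started apart. C3 leaves the ring with O9 attached, as carbon monoxide, and the ring becomes an open chain. O4-C10 rises to a double bond, C1-C10 drops to a single bond, C7-C1 rises to a double bond, and C3-O9 rises to a triple bond. The changed group sits on C10, an atom with no breaking bond of its own, next to O4, one end of the broken O4-C3. The chain product is a ketene, with C7 carrying O2 at one end and C10 at the other as a carbonyl carbon bearing the group.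

Two barriers that lie 1.0 kcal/mol or less apart count as too close to call; all barriers here are electronic energies in the gas phase; the zero of both barriers is the reactant at its lowest located minimum; no structure is optimised anew for either level: the geometries are those of B3LYP-D3(BJ)/def2-SVP.

The barriers at B3LYP-D3(BJ)/def2-SVP are 14.6 kcal/mol for the fluoro member and 23.9 kcal/mol for the difluoromethyl member: the two lie 9.3 kcal/mol apart, and the fluoro member has the lower barrier.

At B3LYP-D3(BJ)/def2-TZVP the calculation gives 10.8 kcal/mol for the fluoro member and 20.4 kcal/mol for the difluoromethyl member: the two lie 9.6 kcal/mol apart, and the fluoro member has the lower barrier.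

With the change of level the fluoro member's barrier moves by -3.8 kcal/mol and the difluoromethyl member's by -3.5 kcal/mol; with its sign, as the difluoromethyl member's barrier less the fluoro member's, the gap reads +9.3 kcal/mol and then +9.6 kcal/mol: a move of 0.3 kcal/mol.

Across 345 counted pairs of 238 reactions in this class, the same change of level moves a barrier by 3.4 kcal/mol in the median and a pair's gap by 0.2 kcal/mol, sizes without sign; eight of ten gaps move by 0.7 kcal/mol or less; where the gap is called at B3LYP-D3(BJ)/def2-SVP, in 196 pairs, the order holds at B3LYP-D3(BJ)/def2-TZVP in 179, turns in none and is too close to call in 17; this pair is among those counted.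

With a further pair of the class in view, the gap at B3LYP-D3(BJ)/def2-SVP carries over to B3LYP-D3(BJ)/def2-TZVP as it is, within 0.7 kcal/mol in eight cases of ten; a barrier by itself moves by 3.4 kcal/mol in the median, at least twice as far as a gap (0.2 kcal/mol); these numbers leave aside how near either level comes to the truth.

Here the gap moves by 0.3 kcal/mol, which is within the allowance of 0.7 kcal/mol; and the order stands: the lower barrier is the fluoro member's at B3LYP-D3(BJ)/def2-SVP and at B3LYP-D3(BJ)/def2-TZVP.

How often such an estimate holds was counted on some computed cases of the class; for further cases it may hold less often.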